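Start at the reactant end and trust only what is drawn: `CC(C)/[CH:3]=[S+:4]/[O-:6].COC(OC)[C:8]#[CH:2]>>COC(OC)[C:8]1=[CH:2][O:6][S:4][C@H:3]1C(C)C`. The step drawn here, read from left to right, is a 1,3-dipolar cycloaddition of a sulfine (a thiocarbonyl oxide) to an alkyne. On the left, C3 carries a hydrogen and the isopropyl group and is double-bonded to S4. S4 is bonded to O6, and the drawing puts a formal positive charge on S4 and a formal negative charge on O6. In the other molecule C8 and C2 share a triple bond: C2 carries a hydrogen, and C8 carries the carbon with the two methoxy groups.

The labels say which atom meets which: C3-C8 forms, and O6-C2 forms. Two new bonds, then. C3-S4 drops to a single bond. C8-C2, triple on the left, is double on the right. S4-O6 is drawn single on both sides, and both formal charges are gone from the right-hand structure. Walk round from C8 on the right: C2, O6, S4, C3, and back to C8. The product as drawn holds a five-membered ring. C3 now bears four different groups, and the drawing fixes its configuration.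

Energies and bond orders lie beyond any drawing, and the calculation has to supply them. From here on, unless something else is named, an energy here is an electronic energy at B3LYP-D3(BJ)/def2-SVP in the gas phase, and a barrier is counted from the complex of the two partners. Also, charges are IAO charges and bond orders are Wiberg bond orders in the IAO basis.

How long are C3-C8 and O6-C2 at a point on the climb, and what bond orders do they carry? 24% into the stretch of the path in which the bonds change, the electronic energy at B3LYP-D3(BJ)/def2-SVP in the gas phase stands at 14.2 kcal/mol above the complex of the two partners; C3-C8 is 2.46 Å long (bond order 0.14), O6-C2 is 2.28 Å long (0.16). Is this the summit, or where does the transition state lie? The transition state lies at 41% of the stretch of the path in which the bonds change. How high is that saddle point? The climb comes out as a 17.3 kcal/mol barrier in electronic energy above the complex of the two partners at B3LYP-D3(BJ)/def2-SVP in the gas phase. Beside it stands a 25.1 kcal/mol barrier in electronic energy above the complex of the two partners at ωB97M-V/def2-TZVP//B3LYP-D3(BJ)/def2-SVP in the gas phase. How far have the bond changes come there? Judged by how far the bond changes have come, the transition state is early.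

Does one of C3-C8 and O6-C2 run off from the other, or do they move as a pair? Along the path C3-C8 and O6-C2 change together. And at the saddle point itself? C3-C8 and O6-C2 are about equally far along at the transition state. Where does each bond reach its midpoint? C3-C8 is half changed at 53% of the stretch of the path in which the bonds change, and O6-C2 is half changed at 56% of that stretch.

What are C3-C8 and O6-C2 by the close of the stretch in which they change? 97% into the stretch of the path in which the bonds change, the electronic energy at B3LYP-D3(BJ)/def2-SVP in the gas phase stands at 36.4 kcal/mol below the complex of the two partners; C3-C8 is 1.66 Å long (bond order 0.94), O6-C2 is 1.41 Å long (1.03). The point at 97% of that stretch is not the path's end: its energy stands 24.3 kcal/mol above the minimum at the product end of the path. The calculation gives a reaction energy of -60.7 kcal/mol in electronic energy between the minima at the two ends of the path at B3LYP-D3(BJ)/def2-SVP in the gas phase. Oxidised sulfur needs a larger basis than def2-SVP. With the geometries unchanged, a better level, ωB97M-V/def2-TZVP, gives this step a reaction energy of -49.8 kcal/mol.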